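The step to reason through is `C[CH:2](C)[NH:8][C:3](=O)[N:9](N)N>>C[CH:2](C)[N:9](N)N.O=[C:3]=[NH:8]`. Between those two sides, C2-N9 forms, C2-N8 breaks and N9-C3 breaks, while N8-C3 rises to a double bond. Read off the drawing of `C[CH:2](C)[NH:8][C:3](=O)[N:9](N)N`, C2 is the carbon of the isopropyl group that bears N8, and C3 is the carbonyl carbon, bonded to N8 and to N9. N9 carries two amino groups. So the isopropyl group has to pass from N8 to N9, and C3 departs with N8 and its oxygen as `N=C=O`, leaving `CC(C)N(N)N` as the other product.

A sceptic asks what was actually calculated before accepting any height. The saddle point and the minima on both sides were optimised at B3LYP-D3(BJ)/def2-SVP in gas phase, and at the saddle point the reacting atoms C2, N8, C3 and N9 form a ring of four atoms. Every other level here is a single point on those geometries. Three questions stay open. What does each other level do to the barrier? How high is the barrier at each level? What separates the two minima at each level?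

Unless something else is named, an energy here is an electronic energy at B3LYP-D3(BJ)/def2-SVP in the gas phase, and a barrier is counted from the minimum at the reactant end of the path.

Start with the shifts, and with B3LYP/def2-SVP. Going from B3LYP-D3(BJ)/def2-SVP to B3LYP/def2-SVP//B3LYP-D3(BJ)/def2-SVP, in electronic energy in the gas phase, raises the barrier, counted from the minimum at the reactant end of the path, by 1.5 kcal/mol. What of M06-2X/def2-TZVP? Going from B3LYP-D3(BJ)/def2-SVP to M06-2X/def2-TZVP//B3LYP-D3(BJ)/def2-SVP, in electronic energy in the gas phase, raises the barrier, counted from the minimum at the reactant end of the path, by 4.2 kcal/mol.

A shift is a difference, and the heights themselves still have to be brought in. At the level of the geometry, the calculation gives a barrier of 70.6 kcal/mol in electronic energy above the minimum at the reactant end of the path at B3LYP-D3(BJ)/def2-SVP in the gas phase. The first single point yields a barrier of 72.1 kcal/mol in electronic energy above the minimum at the reactant end of the path at B3LYP/def2-SVP//B3LYP-D3(BJ)/def2-SVP in the gas phase. The second comes out at a barrier of 74.8 kcal/mol in electronic energy above the minimum at the reactant end of the path at M06-2X/def2-TZVP//B3LYP-D3(BJ)/def2-SVP in the gas phase.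

The remaining question concerns the two ends of the path, taken in the same order of levels. The geometry's own level has a 7.3 kcal/mol reaction energy in electronic energy between the minima at the two ends of the path at B3LYP-D3(BJ)/def2-SVP in the gas phase. Next stands a 7.0 kcal/mol reaction energy in electronic energy between the minima at the two ends of the path at B3LYP/def2-SVP//B3LYP-D3(BJ)/def2-SVP in the gas phase. The computed value for the remaining level is a 5.9 kcal/mol reaction energy in electronic energy between the minima at the two ends of the path at M06-2X/def2-TZVP//B3LYP-D3(BJ)/def2-SVP in the gas phase.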